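I start at the reactant end of the path, with the azide group intact. The reaction as drawn is `Clc1cccc(-c2cn[c:6]([N:9]=[N+:4]=[N-:2])[n:3]c2)c1>>Clc1cccc(-c2cn[c:6]3[n:9][n:4][n:2][n:3]3c2)c1`. As drawn, from left to right, this step is an azide-tetrazole ring closure.

Left side first. The reactant holds a six-membered ring with two nitrogens in it. A single bond links that ring to a benzene ring, and the benzene ring carries one chlorine, meta to the link. The link leaves the carbon across the nitrogen ring from C6. C6 carries the chain N9, N4, N2. N9 is the atom bonded to C6. N4 has the formal plus charge. N2 is the open end of the chain and has the formal minus charge. N3 is a ring nitrogen, also bonded to C6. The drawing shows no bond between N2 and N3.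

Now the right side. The product keeps both six-membered rings and adds a five-membered ring, fused to the nitrogen ring. The new ring runs through C6, N9, N4, N2 and N3. N3-N2 forms. That is the one new bond, and no drawn bond breaks. I will read bond orders along the way. Here the bond orders are of Wiberg's kind, in the IAO basis and the charges are IAO charges. The computed bond orders of C6-N9 and N4-N2 change as well.

I set down what is open. Where on the path does the transition state lie? How high is it? How far have the bonds come there? In how many stages do they change? What separates the top from the product end?

All of that needs a zero. Unless something else is named, an energy here is an electronic energy at B3LYP-D3(BJ)/def2-SVP in the gas phase, and a barrier is counted from the minimum at the reactant end of the path.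

I follow one distance in the molecule, the gap between N3 and N2. The ring closes there. I take it near the start of the stretch. At 1% of the stretch of the path in which the bonds change the electronic energy at B3LYP-D3(BJ)/def2-SVP in the gas phase is 17.1 kcal/mol above the minimum at the reactant end of the path, with N3-N2 at 2.40 Å (bond order 0.09).

I move on to the top of the climb. Where is it? The transition state lies at 49% of the stretch of the path in which the bonds change. The climb to it comes out as a barrier of 25.0 kcal/mol in electronic energy above the minimum at the reactant end of the path at B3LYP-D3(BJ)/def2-SVP in the gas phase. Beside it I set a barrier of 24.1 kcal/mol in electronic energy above the minimum at the reactant end of the path at ωB97M-V/def2-TZVP//B3LYP-D3(BJ)/def2-SVP in the gas phase. How far have the bonds come at that top? Judged by how far the bond changes have come, the transition state is early.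

In how many stages do the bonds change? Along the path the bonds change in one stage. And where on the stretch does the new ring bond reach its midpoint? N3-N2 is half changed at 59% of the stretch of the path in which the bonds change.

Now I look at the gap between N3 and N2 once more. At 50% of the stretch of the path in which the bonds change the electronic energy at B3LYP-D3(BJ)/def2-SVP in the gas phase is 24.9 kcal/mol above the minimum at the reactant end of the path, with N3-N2 at 1.92 Å (bond order 0.50). At 50% of that stretch the path is not yet at its end: the energy there lies 18.4 kcal/mol above the minimum at the product end of the path. The calculation gives a reaction energy of 6.5 kcal/mol in electronic energy between the minima at the two ends of the path at B3LYP-D3(BJ)/def2-SVP in the gas phase.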